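What could the forecaster see, and what could it not? The forecaster saw the structures of the two molecules, the bonds that change and the question asked. It saw no number from the calculation. The reaction as drawn is `CC(C)(C)[N+:5](=[CH2:2])[O-:7].C[Se][CH:1]=[CH2:3]>>C[Se][C@H:1]1[CH2:2][N:5](C(C)(C)C)[O:7][CH2:3]1`. The step drawn here, read from left to right, is a 1,3-dipolar cycloaddition of a nitrone to an alkene. Partner A is `[CH2:2]=[N+:5]([O-:7])C(C)(C)C`, which bears C2, N5 and O7, and partner B is `[CH2:3]=[CH:1][Se]C`, which bears C1 and C3.

What do the structures show? In partner A the methylene carbon C2 is joined by a double bond to N5, which carries a positive formal charge, the tert-butyl group and O7 with its negative formal charge. In partner B, C1 carries the methylseleno group and is joined by a double bond to the methylene end C3. Two bonds form, C2-C1 and O7-C3. C2-N5 and C1-C3 each drop to a single bond. The product is a five-membered ring of C1, C2, N5, O7 and C3, with the methylseleno group on C1 and the tert-butyl group on N5.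

How high should the climb be? The forecaster reasoned that the methylseleno group would act as a donor and raise the occupied orbital of the alkene. The forecaster thought the tert-butyl group on nitrogen would release electrons. It expected no strong frontier-orbital boost, since both partners should be electron-rich. The forecaster judged the pairing of C2 with the substituted carbon C1 to be the less natural one for such an alkene. That pairing should cost somewhat more in barrier.

What should the saddle point look like? The forecaster expected C2-C1 to stay a little longer than O7-C3, because C1 carries the methylseleno group. The oxygen would attack the open terminal carbon C3. The forecaster pictured a central transition state.

What kind of path does the calculation find? In the calculation the path runs in one stage, and the saddle point carries a single imaginary frequency of 436i cm-1.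

How long is each new bond at that point? The optimised structure has C2-C1 measuring 2.13 Å at the transition state. The forecast of 2.28 Å for C2-C1 turned out 0.15 Å too long, which counts as a hit. On the oxygen side, the same structure has O7-C3 measuring 2.08 Å. The forecast of 2.20 Å for O7-C3 turned out 0.12 Å too long, which counts as a hit. The finished ring has C2-C1 measuring 1.54 Å at the product end of the path and O7-C3 measuring 1.43 Å.

How far have the bonds come by the saddle point? Charges are IAO charges and bond orders are Wiberg bond orders in the IAO basis, at B3LYP-D3(BJ)/def2-SVP. The two new bonds stand at a C2-C1 bond order of 0.43 at the transition state and an O7-C3 bond order of 0.39. The bonds already present in the partners show a C2-N5 bond order of 1.36, a C1-C3 bond order of 1.49 and an N5-O7 bond order of 1.21. C2-C1 has covered 44% of the way to its product bond order, and O7-C3 has covered 40% of the way to its product bond order. The two forming bonds have made 42% of their change in bond order on average. C2-C1 makes up 64% of the stretching of the two forming bonds in the imaginary mode, and O7-C3 makes up 36% of the stretching of the two forming bonds in the imaginary mode. The blind forecast that the transition state would be central holds: the transition state is central.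

What does the step cost, and what does it yield? Energies enter here, under one convention: unless something else is named, an energy here is an electronic energy with zero-point energy at ωB97M-V/def2-TZVP on geometries from B3LYP-D3(BJ)/def2-SVP in the gas phase and a barrier is counted from the separated molecules. The path computed for this step runs through the exo saddle point. From start to finish, the calculation puts the step at a -27.0 kcal/mol reaction energy between the separate, relaxed molecules of the two sides, in electronic energy with zero-point energy at ωB97M-V/def2-TZVP//B3LYP-D3(BJ)/def2-SVP in the gas phase. Two costs and one gain make up the electronic climb. The 14.8 kcal/mol of electronic energy to distort partner A, the 11.2 kcal/mol of electronic energy to distort partner B and the electronic interaction energy of -15.0 kcal/mol between them add up to the barrier of 11.0 kcal/mol in electronic energy above the separated molecules at B3LYP-D3(BJ)/def2-SVP in the gas phase. The climb to the saddle point comes out as a barrier that comes to 17.2 kcal/mol above the separated molecules, in electronic energy with zero-point energy at ωB97M-V/def2-TZVP//B3LYP-D3(BJ)/def2-SVP in the gas phase. The blind forecast of 16.0 kcal/mol for the barrier in electronic energy with zero-point energy above the separated molecules at ωB97M-V/def2-TZVP//B3LYP-D3(BJ)/def2-SVP in the gas phase turned out 1.2 kcal/mol too low, which counts as a hit.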